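The reactant `C[C:9](=[C:6](N)N)[C:2](C)(C)[NH2:3]` carries an amino group, N3, on the saturated carbon C2, which also bears two methyl groups. C2 is bonded to C9, a carbon with one methyl group, and C9 is doubly bonded to C6, on which two further amino groups sit. In the product `C[C:2](C)=[C:9](C)[C:6](N)(N)[NH2:3]` the nitrogen N3 stands on C6, which now carries three amino groups, and the double bond lies between C9 and C2. Read from the drawings, C6-N3 forms and C2-N3 breaks. C6-C9 drops to a single bond, and C2-C9 rises to a double bond. The reacting atoms N3, C2, C9 and C6 make up a ring of four atoms at the transition state.

From the structures alone a forecaster tried to say how this shift of the amino group would run. The forecaster reasoned that stretching C2-N3 would put positive character on the doubly methylated C2. It thought that this character would spread over C9 and C6 and be taken up by the two amino groups on C6. Making the bond to C6 was expected to be costly, since that carbon would have to give up its conjugation with the two amino groups and become saturated. The forecaster concluded that the cleavage of C2-N3 would run ahead of the making of C6-N3. It still expected a single continuous event with no intermediate on the way. The forecaster judged that the transition state would lie midway along the bond changes. For the barrier it expected a large value for a thermal shift of this kind, with the loss of the conjugation at C6 adding to it.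

Two conventions are needed for following the path. On the energies, energies are given in electronic energy at B3LYP-D3(BJ)/def2-SVP in the gas phase, unless something else is named, and a barrier is counted from the minimum at the reactant end of the path. On the bonds, by bond order is meant the Wiberg bond order in the IAO basis, by charge the IAO charge.

The place to look at the start of the stretch is the gap between N3 and C6, set beside the bond that still ties N3 to C2: at 1% of the stretch of the path in which the bonds change the electronic energy at B3LYP-D3(BJ)/def2-SVP in the gas phase is 48.6 kcal/mol above the minimum at the reactant end of the path, with C6-N3 at 2.21 Å (bond order 0.08), C2-N3 at 1.51 Å (0.95).

Next, the same two contacts of N3 deserve attention at the top of the profile, where at 55% of that stretch the energy is 75.3 kcal/mol, with C6-N3 at 1.64 Å (bond order 0.75), C2-N3 at 1.80 Å (0.60). This point is the saddle point itself, and as to its place on the path, the blind forecast that the transition state would be central holds: judged by how far the bond changes have come, the transition state is central.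

What, then, is the sequence of the two bonds to nitrogen? The calculation finds that C6-N3 reaches half of its change at 33% of the stretch of the path in which the bonds change, while C2-N3 reaches half of its change at 60% of that stretch. The blind forecast that C2-N3 would change before C6-N3 along the path does not hold: along the path C6-N3 changes before C2-N3. Concerning the number of stages, the forecast that the path would run in one stage holds: along the path the bonds change in one stage.

There remains the height of the climb. The path's own profile yields a barrier of 75.3 kcal/mol in electronic energy above the minimum at the reactant end of the path at B3LYP-D3(BJ)/def2-SVP in the gas phase. A single-point energy on the same geometries gives a barrier of 73.2 kcal/mol in electronic energy above the minimum at the reactant end of the path at ωB97M-V/def2-TZVP//B3LYP-D3(BJ)/def2-SVP in the gas phase. Against the first of these values, the blind forecast of 42.0 kcal/mol for the barrier in electronic energy above the minimum at the reactant end of the path at B3LYP-D3(BJ)/def2-SVP in the gas phase came out 33.3 kcal/mol too low.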